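The bonds to be made and broken stand in `C[C:7](=O)[N:6](C)N[C:4](=O)[OH:2]>>C[N:6]1N[C:4]1=O.C[C:7](=O)[OH:2]`: N6-C4 and C7-O2 form, while C4-O2 and N6-C7 break. This step is classed by the bonds that change in it: a carbon-nitrogen bond forms, a carbon-oxygen bond forms, a carbon-nitrogen bond breaks and a carbon-oxygen bond breaks; the other members are steps that start from one molecule, taken from two public data sets and computed anew, that share this pattern. The class takes in which changing bonds share an atom and leaves out all else in a structure; in size the members go up to 10 non-hydrogen atoms.

The starting material `C[C:7](=O)[N:6](C)N[C:4](=O)[OH:2]` is a single open-chain molecule built on a nitrogen-nitrogen single bond. N6 carries a methyl group, the acetyl carbon C7 and the unlabelled nitrogen, and it has no hydrogen. The unlabelled nitrogen carries one hydrogen and is joined to C4. C7 holds a methyl group and a doubly bonded oxygen besides N6. C4 holds a doubly bonded oxygen and the hydroxyl oxygen O2, and O2 carries a hydrogen. Read along the chain, the atoms run C7, N6, the unlabelled nitrogen, C4, O2, with the acetyl carbon at one end and the hydroxyl oxygen at the other. At the saddle point the reacting atoms form a ring of four atoms. The new N6-C4 bond closes a ring of three atoms in `C[N:6]1N[C:4]1=O`, made up of N6, C4 and the unlabelled nitrogen, and C4 now bears both ring nitrogens and its carbonyl oxygen. The other product, `C[C:7](=O)[OH:2]`, is acetic acid, in which the new C7-O2 bond gives the acetyl carbon its hydroxyl oxygen.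

Barriers from the minimum at the reactant end of the path, in electronic energy, in the gas phase, on geometries optimised at B3LYP-D3(BJ)/def2-SVP. 89.4 kcal/mol at M06-2X/def2-TZVP, 87.7 kcal/mol at ωB97M-V/def2-TZVP: this step's barrier moves by -1.7 kcal/mol between the two. That move has a median of -2.1 kcal/mol in its class (107 steps computed alike) and runs from -3.6 kcal/mol to -0.8 kcal/mol in eight of ten: this step lies inside that span. Take the barrier at M06-2X/def2-TZVP of a next step computed alike and add the median of its class; the barrier at ωB97M-V/def2-TZVP should lie within 1.5 kcal/mol of that: eight of ten or more of the counted steps lay inside. Left as it stands, this step's 89.4 kcal/mol at M06-2X/def2-TZVP lies 1.7 kcal/mol from its barrier at ωB97M-V/def2-TZVP; once the median is added the distance is 0.4 kcal/mol (the sum: 87.3 kcal/mol): within the allowance. This step belongs to the 107 steps counted.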